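Start with what the drawing fixes: `O=[C:2]1[CH:9]=[C:8](c2cccc(Cl)c2)[CH2:7]1>>O=[C:2]=[CH:9][C:8](c1cccc(Cl)c1)=[CH2:7]`. The reactant is a ring of four carbon atoms. C2 carries the carbonyl oxygen, C8 carries the chlorophenyl group, C7 is a methylene and C9 bears one hydrogen. C2-C7 breaks. C2-C9 rises to a double bond, C8-C7 rises to a double bond, and C9-C8 drops to a single bond. As drawn, from left to right, this step is an electrocyclic ring opening of a cyclobutenone to a vinylketene.

What has to be known now? How high does the saddle point stand, in which kind of energy, and counted from which minimum? Until these are answered, "the barrier" names nothing definite. The level is ωB97M-V/def2-TZVP//B3LYP-D3(BJ)/def2-SVP in the gas phase and the energies are given in electronic energy, unless something else is named; a barrier is counted from the reactant at its lowest located minimum. On that footing the step has a barrier of 27.7 kcal/mol at ωB97M-V/def2-TZVP//B3LYP-D3(BJ)/def2-SVP in the gas phase, in electronic energy, above the reactant at its lowest located minimum.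

What becomes of that figure once zero-point energy enters? The step now carries a barrier of 26.0 kcal/mol at ωB97M-V/def2-TZVP//B3LYP-D3(BJ)/def2-SVP in the gas phase, in electronic energy with zero-point energy, above the reactant at its lowest located minimum. And in enthalpy? Here the calculation has a barrier of 26.0 kcal/mol at ωB97M-V/def2-TZVP//B3LYP-D3(BJ)/def2-SVP in the gas phase, in enthalpy, above the reactant at its lowest located minimum. Free energy is the next kind to test, and it brings a barrier of 26.1 kcal/mol at ωB97M-V/def2-TZVP//B3LYP-D3(BJ)/def2-SVP in the gas phase, in free energy (harmonic, 1 atm), above the reactant at its lowest located minimum. A cross-check on that shift is worth making: at B3LYP-D3(BJ)/def2-SVP in the gas phase, free energy (harmonic, 1 atm) in place of electronic energy lowers the barrier, counted from the reactant at its lowest located minimum, by 1.6 kcal/mol. Does the treatment of the low modes count for anything? Handling them separately, the calculation arrives at a barrier of 26.0 kcal/mol at ωB97M-V/def2-TZVP//B3LYP-D3(BJ)/def2-SVP in the gas phase, in free energy (low modes after Grimme, 1 atm), above the reactant at its lowest located minimum.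

One choice remains among the kinds of energy. The standard state of a free energy for a dissolved species is the reference concentration at which each species is taken when that free energy is counted. The harmonic treatment on this footing has a barrier of 26.1 kcal/mol at ωB97M-V/def2-TZVP//B3LYP-D3(BJ)/def2-SVP in the gas phase, in free energy (harmonic, 1 M), above the reactant at its lowest located minimum. With the low modes handled separately, the figure is a barrier of 26.0 kcal/mol at ωB97M-V/def2-TZVP//B3LYP-D3(BJ)/def2-SVP in the gas phase, in free energy (low modes after Grimme, 1 M), above the reactant at its lowest located minimum.

From where is the count made? Two candidates need checking: the reactant's lowest minimum and the minimum at which the path itself begins. Taken from the path's own end, the step has a barrier of 27.7 kcal/mol at ωB97M-V/def2-TZVP//B3LYP-D3(BJ)/def2-SVP in the gas phase, in electronic energy, above the minimum at the reactant end of the path.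

Where does the step lead? It shows a reaction energy of 1.8 kcal/mol at ωB97M-V/def2-TZVP//B3LYP-D3(BJ)/def2-SVP in the gas phase, in electronic energy, between the minima at the two ends of the path. It also shows a reaction energy of 1.2 kcal/mol at B3LYP-D3(BJ)/def2-SVP in the gas phase, in electronic energy, between the minima at the two ends of the path.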